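`C[N:4]1[C:10](=[O:6])[C:3](=[O:7])[CH:8]=[C:1]1c1ccc(-c2ncco2)cc1`

Two bonds have to break, N4-C10 and C10-C3, in this reaction: `C[N:4]1[C:10](=[O:6])[C:3](=[O:7])[CH:8]=[C:1]1c1ccc(-c2ncco2)cc1>>C/[N:4]=[C:1](\c1ccc(-c2ncco2)cc1)[CH:8]=[C:3]=[O:7].[C-:10]#[O+:6]`. The step drawn here, read from left to right, is a loss of carbon monoxide from a pyrrole-2,3-dione to an imidoylketene. Nothing forms between atoms that start out unbonded; every other change is a change of order among atoms already joined.

Reactant, for my own reference: a five-membered ring of N4, C10, C3, C8 and C1, in that sequence, closed by the bond between C1 and N4. N4 bears a methyl group and is bonded to C10 and C1. C10 carries O6 and C3 carries O7, each as a drawn carbonyl, and these two carbonyl carbons are neighbours. C8 bears the one ring hydrogen and is double-bonded to C1. C1 bears the aryl group: a phenyl ring with an oxazole ring at its para position, attached through the oxazole carbon between nitrogen and oxygen. None of the bonds in the aryl group or the methyl group changes.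

Now the changes. Cutting N4-C10 and C10-C3 takes C10 and O6 out of the ring as one unit. C10 is then bonded to O6 alone, and C10-O6 rises to a triple bond: carbon monoxide, drawn with a formal negative charge on C10 and a formal positive charge on O6. The ring is gone, and the organic product is an open chain of N4, C1, C8 and C3. N4-C1 rises to a double bond, and N4, an imine nitrogen now, bears the methyl group. C8-C1 drops to a single bond. C3-C8 rises to a double bond, and C3, with O7 on it, now bears two double bonds as the ketene carbon.

In this class one molecule passes through the saddle point; level, geometries and harmonic frequencies: B3LYP-D3(BJ)/def2-SVP, gas phase; both barriers count from the reactant at its lowest located minimum. Added here is the change in zero-point energy, the energy that a molecule's vibrations keep even at absolute zero. In electronic energy 45.5 kcal/mol, with zero-point energy 42.0 kcal/mol: this reaction's correction comes to -3.5 kcal/mol. Over 176 counted reactions of the class: a median of -3.5 kcal/mol, -3.7 kcal/mol to -3.2 kcal/mol for four in five. Among these reactions a correction of -3.5 kcal/mol brought the electronic barrier to the one with zero-point energy, within a margin of 0.3 kcal/mol, in at least four cases in five. 45.5 kcal/mol less 3.5 kcal/mol leaves 42.0 kcal/mol; computed: 42.0 kcal/mol; the gap, 0.0 kcal/mol, lies inside the margin.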